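How high is the barrier for `COC(=O)[c:9]1[n:6][cH:3][cH:10][n:7][n:4]1.C/[CH:11]=[CH:5]/C=O>>COC(=O)[C@@:9]12[N:6]=[CH:3][C@@H:10]([N:7]=[N:4]1)[C@@H:11](C)[C@@H:5]2C=O`, and what does its transition state look like?

The forecaster thought of the left-hand ring as electron-poor, with its three nitrogens and its ester group. Let us set that thought beside the drawing and take things slowly. As drawn, from left to right, this step is a Diels-Alder reaction of an azine with an alkene. Partner A is `COC(=O)[c:9]1[n:6][cH:3][cH:10][n:7][n:4]1`, which bears C3, N4, N6, N7, C9 and C10, and partner B is `C/[CH:11]=[CH:5]/C=O`, which bears C5 and C11.

Now read the structures. Partner A is a six-membered ring. C9 carries the ester group and is joined to N4 and N6. C10 carries a hydrogen and is joined to C3 and N7. In partner B, C5 bears the aldehyde group and C11 bears the methyl group. Two new bonds are drawn, C9-C5 and C10-C11, and C5-C11 drops to a single bond. In the drawn product, N4-N7 and N6-C3 are double bonds.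

Back to the forecaster, who started from that first thought about the ring. The forecaster reasoned that the aldehyde would make partner B electron-poor as well. The forecaster judged the two partners mismatched, and it expected that mismatch to raise the barrier. The forecaster reasoned that building a quaternary carbon at C9 would add to the cost, and it reasoned the same of the stabilisation lost from the ring.

Next came the two distances. The forecaster expected C9-C5 to form late because C9 ends up fully substituted. The forecaster mistook C11, which as the β carbon of an enal is the electrophilic end, for the carbon that would carry the filled orbital of partner B, and reasoned that its contact with C10, which bears only a hydrogen, would be the better one. It expected C10-C11 to form first, and it expected C9-C5 to be the longer distance at the transition state. The forecaster pictured one bond advanced and the other still long, with the ring partly changed. It concluded that the transition state would be central.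

Now let us go through the calculation, one item at a time, beginning with the height of the climb. Throughout, energies are given in enthalpy at PBE0-D3(BJ)/def2-TZVP//B3LYP-D3(BJ)/def2-SVP in the gas phase and a barrier is counted from the complex of the two partners, unless something else is named. The calculation gives the step a 19.4 kcal/mol barrier at PBE0-D3(BJ)/def2-TZVP//B3LYP-D3(BJ)/def2-SVP in the gas phase, in enthalpy, above the complex of the two partners. The blind forecast of 27.0 kcal/mol for the barrier in enthalpy above the complex of the two partners at PBE0-D3(BJ)/def2-TZVP//B3LYP-D3(BJ)/def2-SVP in the gas phase turned out 7.6 kcal/mol too high. For the step as a whole, the computed path has a reaction energy of -11.3 kcal/mol at PBE0-D3(BJ)/def2-TZVP//B3LYP-D3(BJ)/def2-SVP in the gas phase, in enthalpy, between the minima at the two ends of the path.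

What sort of saddle point is this? It has a single imaginary frequency of 496i cm-1, and along the path the bonds change in one stage.

Take C9-C5, the bond at the carbon with the ester group. The optimised structure has a C9-C5 distance of 2.21 Å at the transition state. The forecast of 2.55 Å for C9-C5 turned out 0.34 Å too long.

Now the bond at the carbon with the methyl group. Here the computed geometry has a C10-C11 distance of 2.03 Å. The forecast of 2.15 Å for C10-C11 turned out 0.12 Å too long, which counts as a hit.

For scale, the finished bonds appear as a C9-C5 distance of 1.57 Å at the product end of the path and a C10-C11 distance of 1.57 Å.

To follow the electrons, we need one definition: by bond order is meant the Wiberg bond order in the IAO basis, by charge the IAO charge, at B3LYP-D3(BJ)/def2-SVP. The two new bonds show C9-C5 with a bond order of 0.34 at the transition state and C10-C11 with a bond order of 0.47. Inside the ring of partner A, the calculation has N4-N7 with a bond order of 1.67 and N6-C3 with a bond order of 1.63. The alkene of partner B appears as C5-C11 with a bond order of 1.36.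

The motion across the saddle point can be read as well. C9-C5 makes up 29% of the stretching of the two forming bonds in the imaginary mode, and C10-C11 makes up 71% of the stretching of the two forming bonds in the imaginary mode.

How far along is the step at this point? C9-C5 stands at 37% of its change in bond order at the transition state, and C10-C11 stands at 50% of its change in bond order. On average the two forming bonds stand at 44% of their change in bond order, with a synchronicity of 0.85 at the transition state. The blind forecast that the transition state would be central holds: this is a central transition state.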